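`[BH3-:3][NH3+:4].COC(=O)C[N:5]=[C:1](C)C>>[BH2:3][NH2:4].COC(=O)C[NH:5][CH:1](C)C`

`[BH3-:3][NH3+:4].C[C:1](C)=[N:5]c1ccncc1>>[BH2:3][NH2:4].C[CH:1](C)[NH:5]c1ccncc1`

Taken from left to right as drawn, each of the two reactions is a transfer of two hydrogens from an amine borane to an imine.

The single change between the two reactions is the group on N5: a (methoxycarbonyl)methyl group in the (methoxycarbonyl)methyl member, a 4-pyridyl group in the 4-pyridyl member. In both members the left-hand side holds the amine borane, drawn with formal charges on B3 and N4, and an imine with N5 double-bonded to C1. The right-hand side holds an uncharged molecule of B3 and N4, each bearing two hydrogens, and an amine. H4-N5 and H3-C1 are the new bonds on the right-hand side. H4-N4 and B3-H3 are gone, and C1-N5 drops to a single bond. The changed group is bonded directly to N5, one of the atoms whose bonds change, and it stays there on both sides: on the imine nitrogen on the left, on the amine nitrogen on the right. In the (methoxycarbonyl)methyl member a methylene carbon makes that link, and the ester group is attached to that carbon. In the 4-pyridyl member a ring carbon makes the link, and the ring nitrogen lies across the ring from that carbon.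

A reaction energy is, for both members, the difference between the separate, relaxed molecules of the two sides, left-hand side subtracted from right-hand side; neither the level nor the medium changes: each number is a reaction energy at B3LYP-D3(BJ)/def2-SVP in the gas phase; which member has the lower, that is the more negative, reaction energy is said only for differences above 1.0 kcal/mol; reactants and products keep the structures optimised at B3LYP-D3(BJ)/def2-SVP, where their harmonic frequencies are computed as well; in the free energies the temperature is 298.15 K and each molecule is an ideal gas at 1 atm.

In electronic energy the reaction energy of the (methoxycarbonyl)methyl member is -27.9 kcal/mol and that of the 4-pyridyl member -30.7 kcal/mol: a difference of 2.8 kcal/mol, and the 4-pyridyl member lies lower.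

Taken in free energy, the reaction energy is -25.6 kcal/mol in the (methoxycarbonyl)methyl member's case and -26.5 kcal/mol in the 4-pyridyl member's; with a difference of 0.9 kcal/mol no lower member is named.

On paper, the 4-pyridyl member's reaction forwards and the (methoxycarbonyl)methyl member's backwards add up to an exchange, whose energy is the 4-pyridyl member's reaction energy less the (methoxycarbonyl)methyl member's.

From electronic energy to free energy, +2.3 kcal/mol is the shift of the (methoxycarbonyl)methyl member's reaction energy and +4.2 kcal/mol that of the 4-pyridyl member's; the difference reads -2.8 kcal/mol in electronic energy and -0.9 kcal/mol in free energy and so changes by 1.9 kcal/mol.

From 126 reactions of this class 152 pairs were formed and counted: signs aside, the median is 2.0 kcal/mol for a reaction energy's shift and 0.4 kcal/mol for a difference's change, and 0.8 kcal/mol bounds the change in eight pairs out of ten; ranking is possible in electronic energy for 96 pairs: in free energy the ranking comes out the same in 84, opposite in none, too close to call in 12; this pair was itself counted for the class.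

Given a further pair from this class, the difference in electronic energy is kept as the estimate in free energy, with 0.8 kcal/mol either way covering eight cases out of ten; the lower member stays the lower in 84 of 96 pairs that can be ranked; for a single reaction energy the median shift is 2.0 kcal/mol: at least twice a difference's 0.4 kcal/mol; agreement between the two settings is counted; the accuracy of the harmonic treatment is a separate matter.

Held against that rule, this pair's difference changes by 1.9 kcal/mol, outside the rule's 0.8 kcal/mol; in electronic energy the lower reaction energy belongs to the 4-pyridyl member; in free energy the call is too close.

How often such an estimate holds was counted on some computed cases of the class; for further cases it may hold less often.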